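Look at the drawing before any energy: `[CH3:9][OH:1].FC(F)(F)[C:5](C1CCCC1)=[O:4]>>[CH2:9]=[O:1].FC(F)(F)[C@@H:5](C1CCCC1)[OH:4]`. The ketone carbon C5 carries a trifluoromethyl group and a cyclopentyl group, and O4 is joined to it by a double bond. On the other side stands methanol: C9 bears three hydrogens, H9 among them, and O1, which carries H1. Neither C5 nor O4 has a hydrogen of its own at the start. H9 passes from carbon to carbon: H9-C9 breaks and H9-C5 forms. H1 passes from oxygen to oxygen: O1-H1 breaks and H1-O4 forms. C9-O1 rises to a double bond, so the methanol ends as formaldehyde. C5-O4 drops to a single bond, so the ketone ends as a secondary alcohol with a stereocentre at C5, still bearing its trifluoromethyl and cyclopentyl groups.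

The step drawn here, read from left to right, is an uncatalysed transfer of two hydrogens from an alcohol to a carbonyl group.

Anyone planning around this step wants a number for it. How high is the barrier? How much does that number depend on the level of theory? And where do the two sides of the drawing lie relative to each other?

The saddle point and the minima on both sides were optimised at B3LYP-D3(BJ)/def2-SVP, and every other level here is a single point on those geometries. Energies are given in electronic energy at B3LYP-D3(BJ)/def2-SVP in the gas phase and a barrier is counted from the separated molecules, unless something else is named.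

Two other basis sets come first, with the same functional as the geometry's own level. With B3LYP-D3(BJ)/def2-SVP as the reference, B3LYP-D3(BJ)/6-31G(d)//B3LYP-D3(BJ)/def2-SVP gives a barrier, counted from the separated molecules, that is 4.0 kcal/mol higher, in electronic energy in the gas phase. Next, with B3LYP-D3(BJ)/def2-SVP as the reference, B3LYP-D3(BJ)/def2-TZVP//B3LYP-D3(BJ)/def2-SVP gives a barrier, counted from the separated molecules, that is 6.7 kcal/mol higher, in electronic energy in the gas phase.

Three levels remain, each built on a different functional. With B3LYP-D3(BJ)/def2-SVP as the reference, M06-2X/6-311+G(d,p)//B3LYP-D3(BJ)/def2-SVP gives a barrier, counted from the separated molecules, that is 8.4 kcal/mol higher, in electronic energy in the gas phase. Next in line, with B3LYP-D3(BJ)/def2-SVP as the reference, ωB97M-V/def2-TZVP//B3LYP-D3(BJ)/def2-SVP gives a barrier, counted from the separated molecules, that is 9.5 kcal/mol higher, in electronic energy in the gas phase. Finally, with B3LYP-D3(BJ)/def2-SVP as the reference, ωB97X-D/def2-TZVP//B3LYP-D3(BJ)/def2-SVP gives a barrier, counted from the separated molecules, that is 8.9 kcal/mol higher, in electronic energy in the gas phase.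

What, then, is the barrier itself at each level? Keeping the structures of the saddle point and of the minima on both sides as B3LYP-D3(BJ)/def2-SVP gave them, the barrier in electronic energy above the separated molecules in the gas phase is 18.1 kcal/mol at B3LYP-D3(BJ)/def2-SVP, 22.1 kcal/mol at B3LYP-D3(BJ)/6-31G(d), 24.8 kcal/mol at B3LYP-D3(BJ)/def2-TZVP, 26.5 kcal/mol at M06-2X/6-311+G(d,p), 27.6 kcal/mol at ωB97M-V/def2-TZVP and 27.0 kcal/mol at ωB97X-D/def2-TZVP.

Now the two sides of the drawing, in the same order of levels. The calculation gives a 0.1 kcal/mol reaction energy at B3LYP-D3(BJ)/def2-SVP in the gas phase, in electronic energy, between the separate, relaxed molecules of the two sides. The two single points with the other basis sets give a 1.7 kcal/mol reaction energy at B3LYP-D3(BJ)/6-31G(d)//B3LYP-D3(BJ)/def2-SVP in the gas phase, in electronic energy, between the separate, relaxed molecules of the two sides and a 2.2 kcal/mol reaction energy at B3LYP-D3(BJ)/def2-TZVP//B3LYP-D3(BJ)/def2-SVP in the gas phase, in electronic energy, between the separate, relaxed molecules of the two sides. The next level comes to a -0.1 kcal/mol reaction energy at M06-2X/6-311+G(d,p)//B3LYP-D3(BJ)/def2-SVP in the gas phase, in electronic energy, between the separate, relaxed molecules of the two sides. The remaining two levels give a 0.4 kcal/mol reaction energy at ωB97M-V/def2-TZVP//B3LYP-D3(BJ)/def2-SVP in the gas phase, in electronic energy, between the separate, relaxed molecules of the two sides and a 1.4 kcal/mol reaction energy at ωB97X-D/def2-TZVP//B3LYP-D3(BJ)/def2-SVP in the gas phase, in electronic energy, between the separate, relaxed molecules of the two sides.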